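Which bonds have to be made and which broken in `CN=[C:2]=[N:5]C.O=[N+]([O-])c1cccc([C:8](=[O:4])[OH:3])c1>>C/N=[C:2](/[NH:5]C)[O:4][C:8](c1cccc([N+](=O)[O-])c1)=[O:3]`?

N5-H3 and C2-O4 are the two bonds to make, and O3-H3 is the one bond to break. As drawn, from left to right, this step is an addition of a carboxylic acid to a carbodiimide over a ring of six, giving the O-acylisourea.

Take the left side of the arrow, where two separate molecules stand. In `CN=[C:2]=[N:5]C`, the carbodiimide, C2 is the central carbon of a chain of three atoms, and N5 is one of its two nitrogens. A methyl group sits on each of these nitrogens. The partner, `[O:4]=[C:8]([OH:3])c1cccc([N+](=O)[O-])c1`, is meta-nitrobenzoic acid. In its carboxyl group C8 is the carbon, O4 is the carbonyl oxygen, and O3 is the hydroxyl oxygen, which carries H3. C8 stands on the benzene ring, with the nitro group meta to it.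

On the right side of the arrow stands one molecule, `C/N=[C:2](/[NH:5]C)[O:4][C:8](=[O:3])c1cccc([N+](=O)[O-])c1`, the O-acylisourea. Look closely at the two oxygens, as they trade roles. O4, the carbonyl oxygen of the acid, is now the bridge between C2 and C8, and O3, the hydroxyl oxygen of the acid, is now the carbonyl oxygen. As drawn, C8-O3 rises to a double bond and O4-C8 drops to a single bond. N5-C2 also drops to a single bond. The ring named in the class runs through H3, O3, C8, O4, C2 and N5.

Everything here is at B3LYP-D3(BJ)/def2-SVP in the gas phase, the geometries and harmonic frequencies too; both reaction energies are differences between the separate, relaxed molecules of the two sides, product side less reactant side; throughout this class two molecules become one; each species counts as an ideal gas at 1 atm, 298.15 K. For this step the calculation gives a reaction energy of -20.7 kcal/mol in electronic energy and of -6.4 kcal/mol in free energy: its correction is +14.3 kcal/mol. By itself the entropy term is +12.3 kcal/mol: of two molecules' translation and rotation only one molecule's is left in the product; the rest of the correction, +2.0 kcal/mol, is zero-point energy and thermal enthalpy. Class aside, over 22,021 computed steps in which two molecules become one, none larger than 28 non-hydrogen atoms, the middle one of the corrections is +18.1 kcal/mol; four in five stay between +16.1 kcal/mol and +19.7 kcal/mol; so a step of no known class is estimated by its electronic reaction energy plus 18.1 kcal/mol, with 2.0 kcal/mol as the margin. That margin comes from the classes counted, most of them cycloadditions, and does not hold for every class: many steps that join two molecules add only about 15 kcal/mol. For the 49 steps counted in this class alone the correction has a median of +15.1 kcal/mol and spans +14.5 kcal/mol to +16.5 kcal/mol in four cases of five; the step told here stands under that range. With the class known, add 15.1 kcal/mol to a further step's electronic reaction energy to get the one in free energy, with a margin of 1.4 kcal/mol, as far as that range reaches from the median; the two margins come from how far the corrections scatter; the error of the level itself is in neither. On this step the coarser rule gives -2.6 kcal/mol against -6.4 kcal/mol computed: 3.8 kcal/mol apart, outside the coarser rule's margin of 2.0 kcal/mol. The class's rule on this step: -20.7 kcal/mol plus 15.1 kcal/mol gives -5.6 kcal/mol, 0.8 kcal/mol from the computed -6.4 kcal/mol, inside the class's margin of 1.4 kcal/mol; on this step the class's rule is the closer of the two; since the class's margin is the longer side of the class's range, a step beyond the end nearer the median can still lie inside that margin.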